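`C/[N:1]=[CH:7]/[C:9]([N+](=O)[O-])=[CH:4]\[O:2][C:6](C)=O>>C[N:1](/[CH:7]=[C:9](/[N+](=O)[O-])[CH:4]=[O:2])[C:6](C)=O`

`CC(C)C[C:9](/[CH:7]=[N:1]/C)=[CH:4]/[O:2][C:6](C)=O>>CC(C)C/[C:9](=[CH:7]/[N:1](C)[C:6](C)=O)[CH:4]=[O:2]`

Taken from left to right as drawn, each of the two reactions is a 1,5-shift of an acyl group from oxygen to nitrogen.

The nitro member and the isobutyl member share the same reacting chain and the same labelled atoms. On the left-hand side of each reaction stands one open-chain molecule: N1, which carries a methyl group, is double-bonded to C7, C7 is single-bonded to C9, C9 is double-bonded to C4, and C4 is single-bonded to O2, which bears the acetyl group through C6. On the right-hand side stands one open-chain isomer, in which N1 carries both the methyl group and the acetyl group, and C4 and O2 form an aldehyde group on C9. The right-hand side has the new bond N1-C6, and O2-C6 is lost. N1-C7 drops to a single bond, C7-C9 rises to a double bond, C9-C4 drops to a single bond, and C4-O2 rises to a double bond. The one group that is changed is the substituent on C9: a nitro group in the nitro member, an isobutyl group in the isobutyl member. On both sides of each reaction it sits on C9, an atom whose bonds to C7 and C4 change. It lies further off from N1-C6 and O2-C6, the bonds that form and break, with C7 standing between C9 and N1, and C4 between C9 and O2.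

One definition serves both members: right-hand side less left-hand side, taken between the reactant and the product, each at its lowest located minimum; the structures of reactants and products were optimised once, at B3LYP-D3(BJ)/def2-SVP, and their harmonic frequencies come from that level too; what is compared throughout is the reaction energy at B3LYP-D3(BJ)/def2-SVP in the gas phase; two reaction energies within 1.0 kcal/mol of each other are too close to call; otherwise the more negative one is named as the lower; a molecule's zero-point-corrected energy takes in, beside the electronic energy, the energy that its harmonic vibrations keep at absolute zero. In electronic energy the reaction energy of the nitro member is -14.1 kcal/mol and that of the isobutyl member -5.3 kcal/mol; the two differ by 8.8 kcal/mol, with the nitro member the lower. In the zero-point-corrected energy, -13.1 kcal/mol is computed as the reaction energy of the nitro member, -4.5 kcal/mol as that of the isobutyl member, so that the nitro member lies 8.6 kcal/mol lower. Run the isobutyl member's reaction forwards and the nitro member's backwards, on paper: the energy of that exchange is the isobutyl member's reaction energy less the nitro member's. On going from electronic energy to the zero-point-corrected energy the reaction energy of the nitro member shifts by +1.0 kcal/mol, the one of the isobutyl member by +0.8 kcal/mol: the difference goes from +8.8 kcal/mol to +8.6 kcal/mol, a change of 0.2 kcal/mol. The count for this class covers 169 pairs built from 148 reactions: a pair's difference changes by a median of 0.2 kcal/mol, against 0.8 kcal/mol for a reaction energy alone, both as sizes; in eight pairs out of ten the change is 0.4 kcal/mol or less; 108 pairs can be ranked in electronic energy, and in the zero-point-corrected energy the ranking is unchanged in 103, reversed in none and lost, as too close, in 5; this pair was itself counted for the class. If a pair is a new one of this class, carry the difference in electronic energy over unchanged; eight times out of ten the difference in the zero-point-corrected energy lies within 0.4 kcal/mol of that; in 103 of the 108 ranked pairs the lower member stays the same; for a single reaction energy the median shift is 0.8 kcal/mol: at least twice a difference's 0.2 kcal/mol; the counts compare one setting with the other and give no verdict on the harmonic treatment. This pair's own difference changes by 0.2 kcal/mol between the two settings, within the rule's 0.4 kcal/mol; the ranking is the same both times: the nitro member lies lower in electronic energy and in the zero-point-corrected energy.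

How often such an estimate holds was counted on some computed cases of the class; for further cases it may hold less often.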